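`CC(=O)O/[CH:1]=[CH:9]\[CH2:6][O:7][C:4]#[N:8]`

Notes to self on this one, structures first. C1 carries the acetoxy group and is joined by its double bond to C9. C9 is bonded to the methylene carbon C6, C6 carries O7, and O7 carries the cyano group, with C4 triple-bonded to N8. The step as drawn: `CC(=O)O/[CH:1]=[CH:9]\[CH2:6][O:7][C:4]#[N:8]>>CC(=O)O[C@H:1]([CH:9]=[CH2:6])[N:8]=[C:4]=[O:7]`.

Reading across, N8-C1 forms and O7-C6 breaks. C6-C9 rises to a double bond, C9-C1 drops to a single bond, C4-N8 drops to a double bond, and C4-O7 rises to a double bond. The acetoxy group stays on C1 in `C=C[C@H](N=C=O)OC(C)=O`. The step drawn here, read from left to right, is a [3,3]-sigmatropic rearrangement of an allylic cyanate or thiocyanate to an isocyanate or isothiocyanate.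

At the saddle point the reacting atoms form a ring of six atoms. That saddle point and the minima on both sides were optimised at B3LYP-D3(BJ)/def2-SVP, and each other level here is a single point on those structures. What's open: how high is the barrier, and how far does its number differ from level to level? How large is the reaction energy at each level?

For the energies, barriers are counted from the reactant at its lowest located minimum; unless something else is named they are given in electronic energy, in the gas phase, at B3LYP-D3(BJ)/def2-SVP. For this rearrangement the calculation gives a 14.3 kcal/mol barrier at B3LYP-D3(BJ)/def2-SVP in the gas phase, in electronic energy, above the reactant at its lowest located minimum. The first single point comes to a 15.0 kcal/mol barrier at PBE0-D3(BJ)/def2-TZVP//B3LYP-D3(BJ)/def2-SVP in the gas phase, in electronic energy, above the reactant at its lowest located minimum. Two single points remain, and they share a functional. One of them yields a 17.4 kcal/mol barrier at ωB97X-D/6-311+G(d,p)//B3LYP-D3(BJ)/def2-SVP in the gas phase, in electronic energy, above the reactant at its lowest located minimum. The other yields a 20.3 kcal/mol barrier at ωB97X-D/def2-SVP//B3LYP-D3(BJ)/def2-SVP in the gas phase, in electronic energy, above the reactant at its lowest located minimum.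

Now the reaction energies, levels in the same order. The optimisation level has a reaction energy of -28.8 kcal/mol at B3LYP-D3(BJ)/def2-SVP in the gas phase, in electronic energy, between the reactant and the product, each at its lowest located minimum. Next comes a reaction energy of -29.6 kcal/mol at PBE0-D3(BJ)/def2-TZVP//B3LYP-D3(BJ)/def2-SVP in the gas phase, in electronic energy, between the reactant and the product, each at its lowest located minimum. The pair with the shared functional has a reaction energy of -29.0 kcal/mol at ωB97X-D/6-311+G(d,p)//B3LYP-D3(BJ)/def2-SVP in the gas phase, in electronic energy, between the reactant and the product, each at its lowest located minimum. Its second member has a reaction energy of -29.9 kcal/mol at ωB97X-D/def2-SVP//B3LYP-D3(BJ)/def2-SVP in the gas phase, in electronic energy, between the reactant and the product, each at its lowest located minimum.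

Back to the barrier, for the shifts, one level at a time. Set against B3LYP-D3(BJ)/def2-SVP, PBE0-D3(BJ)/def2-TZVP//B3LYP-D3(BJ)/def2-SVP moves the barrier, counted from the reactant at its lowest located minimum, by 0.7 kcal/mol, which counts as about the same, both in electronic energy in the gas phase. Then the two with the shared functional, beginning with this one: set against B3LYP-D3(BJ)/def2-SVP, ωB97X-D/6-311+G(d,p)//B3LYP-D3(BJ)/def2-SVP raises the barrier, counted from the reactant at its lowest located minimum, by 3.1 kcal/mol, both in electronic energy in the gas phase. For the remaining level, set against B3LYP-D3(BJ)/def2-SVP, ωB97X-D/def2-SVP//B3LYP-D3(BJ)/def2-SVP raises the barrier, counted from the reactant at its lowest located minimum, by 6.0 kcal/mol, both in electronic energy in the gas phase.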